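`C/[N+:8]([O-:2])=[CH:4]/C1CC1.C/[CH:6]=[CH:7]\CC#N`

Two bonds have to be made, C4-C7 and O2-C6, and the reaction as drawn is `C/[N+:8]([O-:2])=[CH:4]/C1CC1.C/[CH:6]=[CH:7]\CC#N>>C[N:8]1[O:2][C@@H:6](C)[C@@H:7](CC#N)[C@@H:4]1C1CC1`. In the same step C4-N8 drops to a single bond, and C7-C6 drops to a single bond. The step drawn here, read from left to right, is a 1,3-dipolar cycloaddition of a nitrone to an alkene.

I read the drawing as I read any scheme, atom by atom. On the left, the nitrone has a methyl group on N8, and C4 carries a cyclopropyl ring and one hydrogen. N8 carries the formal plus charge and O2 the formal minus charge. The alkene partner is drawn cis, with a methyl group on C6 and a cyanomethyl arm on C7, each of these carbons keeping one hydrogen. C4 has to find C7 and O2 has to find C6, so the methyl-bearing carbon of the alkene ends up on oxygen, and the carbon with the cyanomethyl arm ends up next to the carbon with the cyclopropyl ring. On the right, the product holds a five-membered ring. It runs N8, O2, C6, C7, C4 and back to N8. O2 stays on N8 throughout, the formal charges are gone, and the drawing marks C6, C7 and C4 as stereocentres. The cyano group and the cyclopropyl ring come through unchanged as drawn. The transition state on this path has the endo shape, with methyl as the reference group.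

What I want from the calculation is how much energy the step asks for and where along the way the new bonds stand. Unless something else is named, barriers are counted from the complex of the two partners and given in electronic energy, in the gas phase, at B3LYP-D3(BJ)/def2-SVP. For the bonds, by bond order is meant the Wiberg bond order in the IAO basis.

The atoms to watch are C4 and C7, and O2 and C6. How far apart do these two pairs stand near the reactant end of the path? 1% of the way along the stretch of the path in which the bonds change, the electronic energy at B3LYP-D3(BJ)/def2-SVP in the gas phase lies 7.1 kcal/mol above the complex of the two partners; C4-C7 measures 2.74 Å (bond order 0.05), O2-C6 measures 2.52 Å (0.06).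

Where does the transition state lie? The transition state comes at 51% of the stretch of the path in which the bonds change. How high does it stand? The calculation gives a 19.7 kcal/mol barrier above the complex of the two partners, in electronic energy at B3LYP-D3(BJ)/def2-SVP in the gas phase. Beside it stands a 22.4 kcal/mol barrier above the complex of the two partners, in electronic energy at ωB97M-V/def2-TZVP//B3LYP-D3(BJ)/def2-SVP in the gas phase. How far have the two forming bonds come there, taken as a pair? At the transition state the two forming bonds stand, on average, at 41% of their change in bond order; under 40% counts as early and over 60% as late, so it is central; the per cent of the stretch measures something else, the place on the way. The path runs in one stage.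

Now C4 and C7 again, with O2 and C6, past the transition state. 74% of the way along the stretch of the path in which the bonds change, the electronic energy at B3LYP-D3(BJ)/def2-SVP in the gas phase lies 11.5 kcal/mol above the complex of the two partners; C4-C7 measures 1.89 Å (bond order 0.73), O2-C6 measures 1.83 Å (0.66). Note that the point at 74% of that stretch is not the path's end: its energy stands 27.0 kcal/mol above the minimum at the product end of the path. The step as drawn comes out with a reaction energy that comes to -15.5 kcal/mol between the minima at the two ends of the path, in electronic energy at B3LYP-D3(BJ)/def2-SVP in the gas phase.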